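The bonds to make in `C[C:6](C)=[C:9](N)[CH:4]=[C:1]=[NH:7]>>[H]/[N:7]=[C:1]1/[CH:4]2[C:9]1(N)[C:6]2(C)C` are C9-C1 and C6-C4; the double bonds C9-C6 and C4-C1 each drop to a single bond. The steps of one class all share one pattern of changing bonds between the same elements; in this step two carbon-carbon bonds form and two carbon-carbon double bonds become single bonds; the members are steps that start from one molecule, taken from a public data set and computed anew. Of a structure only the changing bonds, and which of them have an atom in common, decide on membership; 9 non-hydrogen atoms is the largest member's size.

What is the starting molecule? It is one open chain of the four carbons C6, C9, C4 and C1, capped by N7, with no ring anywhere. C6 carries two methyl groups and is double-bonded to C9. C9 carries an amino group and is singly bonded to C4, which carries one hydrogen. C4 is double-bonded to C1, and C1 is double-bonded in turn to N7, which bears one hydrogen, so C1 stands between two double bonds and bears no hydrogen itself.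

What is new in the product? The open chain has become a bicyclic skeleton of four carbons: two three-membered rings, one of C9, C4 and C1 and the other of C6, C9 and C4, share the C9-C4 bond. C9 and C4 are the two shared ring atoms, C9 bearing the amino group and C4 a hydrogen. C6 is a ring carbon bearing two methyl groups, and C1 is a ring carbon with a double bond out of the ring to N7.

Gas phase, electronic energies, barriers from the minimum at the reactant end of the path; the geometries come from B3LYP-D3(BJ)/def2-SVP.

This step's barrier reads 58.8 kcal/mol at M06-2X/def2-TZVP and 59.8 kcal/mol at ωB97M-V/def2-TZVP, a move by +1.0 kcal/mol. Among the 53 steps of its class computed alike the median move is -0.8 kcal/mol; between -2.1 kcal/mol and +1.3 kcal/mol lie eight of ten: this step lies inside that span.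

A median move of -0.8 kcal/mol is less than the scatter around it: the allowance counts for more than the median; for a next step computed alike expect the barrier at ωB97M-V/def2-TZVP within 2.1 kcal/mol of its barrier at M06-2X/def2-TZVP plus the class's median: the sum lay that near in eight of ten or more of the steps counted. Taken as it is, this step's barrier at M06-2X/def2-TZVP misses the one at ωB97M-V/def2-TZVP by 1.0 kcal/mol; with the median added it reads 58.0 kcal/mol and misses by 1.8 kcal/mol: within the allowance; for this one step adding the median widens the miss. This step is one of the 53 steps counted.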